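`[H]/[O+:5]=[C-:1]/[CH:3](CN=O)[CH3:8]`

Which of C8-C1 and C8-C3 is made and which is broken in `[H]/[O+:5]=[C-:1]/[CH:3](CN=O)[CH3:8]>>O=NC/[CH:3]=[C:1](\[OH:5])[CH3:8]`? In this step a carbon-carbon bond forms, a carbon-carbon bond breaks, a carbon-carbon single bond becomes a double bond and a carbon-oxygen double bond becomes a single bond; the steps of its class, steps that start from one molecule, taken from a public data set and computed anew, all share this pattern of bonds between the same elements. For the class it counts which bonds change and which of them share an atom, nothing else in the molecule; no member has more than 10 non-hydrogen atoms.

C8-C1 is the new bond and C8-C3 is the one that breaks, with the methyl carbon C8 as the atom the two bonds share. C1-O5 drops to a single bond, and C1-C3 rises to a double bond.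

What sits at the reacting atoms in the reactant? C1 has two neighbours, O5 and C3, and carries a formal negative charge and no hydrogen. O5 carries one hydrogen and a formal positive charge. C3 carries one hydrogen, the methyl group of C8, and a methylene group that bears the nitroso group.

What shape do the reacting atoms take at the saddle point? C8, C1 and C3 form a three-membered ring there, and O5 lies outside it.

What is new in the product? C1 now bears the methyl group of C8 beside the hydroxyl group of O5, and the two formal charges are gone. The product is an enol.

Counted from the minimum at the reactant end of the path: electronic energies, gas phase, geometries from B3LYP-D3(BJ)/def2-SVP throughout. At M06-2X/def2-TZVP this step's barrier is 30.5 kcal/mol, at ωB97M-V/def2-TZVP 32.0 kcal/mol: a move by +1.5 kcal/mol. The class's own record, 62 steps computed alike: a median move of +1.8 kcal/mol, eight of ten from +1.2 kcal/mol to +3.1 kcal/mol: this step lies inside that span. Take the barrier at M06-2X/def2-TZVP of a next step computed alike and add the median of its class; the barrier at ωB97M-V/def2-TZVP should lie within 1.3 kcal/mol of that: eight of ten or more of the counted steps lay inside. This step itself: 30.5 kcal/mol at M06-2X/def2-TZVP against 32.0 kcal/mol at ωB97M-V/def2-TZVP, 1.5 kcal/mol apart; with the median added 32.3 kcal/mol, 0.3 kcal/mol apart: within the allowance. This step is one of the 62 steps counted.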